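`C[Se@:4](=[O:7])[C:1]1(c2ccco2)CC[CH2:8]1`

You start with the bonds that have to be made and broken, and the labels O7, C8, C1 and Se4 mark where to look in this reaction, with H8 naming a hydrogen that starts on C8: `C[Se@:4](=[O:7])[C:1]1(c2ccco2)CC[CH2:8]1>>C[Se:4][OH:7].c1coc([C:1]2=[CH:8]CC2)c1`. As drawn, from left to right, this step is a selenoxide syn elimination. H8-O7 forms, H8-C8 breaks and C1-Se4 breaks. What is the reactant, `C[Se@:4](=[O:7])[C:1]1(c2ccco2)CC[CH2:8]1`? Se4 carries a methyl group, the doubly bonded O7 and C1. C1 belongs to a four-membered carbon ring and also bears a furan ring, joined through the carbon next to the furan oxygen. C8 is the ring neighbour of C1 and carries H8 beside a second hydrogen. What comes out? Two molecules. One is `C[Se:4][OH:7]`, with a methyl group on Se4 and the former H8 on O7. Se4-O7 drops to a single bond. The other is `[CH:8]1=[C:1](c2ccco2)CC1`, a four-membered ring with the furan ring on C1. C8-C1 rises to a double bond. At the saddle point, Se4, O7, H8, C8 and C1 form a ring of five atoms. No structure was relaxed in a solvent model: each such model acts on the gas-phase geometries as they are; the barriers told here are electronic energies, all at B3LYP-D3(BJ)/def2-SVP; a barrier is counted from the reactant at its lowest located minimum. This step has a barrier of 18.6 kcal/mol in a conductor-like polarizable continuum model of acetonitrile and one of 18.4 kcal/mol in the SMD (solvation model based on density) continuum model of acetonitrile, and the shift is -0.2 kcal/mol. Across the 148 steps counted in this class, eight of ten shifts lie from -0.7 kcal/mol to -0.1 kcal/mol, around a median of -0.4 kcal/mol; this step, itself not counted, lies within that span. With a further step of the class in view, the barrier in the SMD model of acetonitrile is estimated as the one in the conductor-like model of acetonitrile less 0.4 kcal/mol, the margin being 0.3 kcal/mol, the farthest that the span runs from its median; no error of a continuum model is in that margin, only the spread of the shift; more than half of the median shift is margin here (0.3 kcal/mol of 0.4 kcal/mol): the direction carries to a further step, the size much less so. This step's barrier by the rule is 18.6 kcal/mol less 0.4 kcal/mol, which is 18.2 kcal/mol; computed in the SMD model of acetonitrile, the barrier is 18.4 kcal/mol; the gap, 0.2 kcal/mol, lies inside the margin; the barrier in the conductor-like model of acetonitrile, left as it is, lies just as far from the value computed in the SMD model of acetonitrile, 0.2 kcal/mol. On the same geometries the more reliable ωB97M-V/def2-TZVP puts this step's gas-phase barrier 11.0 kcal/mol higher than B3LYP-D3(BJ)/def2-SVP does.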